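Which bonds have to be made and broken in `CS[C:7](=[S:6])[O:1][CH2:9][CH2:4]C=O>>CS[C:7]([SH:6])=[O:1].O=C[CH:4]=[CH2:9]`, and how large is the barrier of that step?

As drawn, from left to right, this step is a Chugaev elimination.

The bond to be made is H4-S6, and the two bonds to be broken are H4-C4 and C9-O1. Three other bonds change their order as drawn: C4-C9 rises to a double bond, O1-C7 rises to a double bond, and C7-S6 drops to a single bond.

The reactant `CS[C:7](=[S:6])[O:1][CH2:9][CH2:4]C=O` is one open-chain molecule. C7 carries three groups: S6 as a double-bonded sulfur, O1 as a single-bonded oxygen, and a methylthio group. O1 links C7 to C9, a methylene carbon. C9 is joined to C4, which carries two hydrogens, the named H4 and an unlabelled one, and an aldehyde group. The methylthio group and the aldehyde group stand on reacting atoms, yet none of their own bonds is among those that change. The chain that runs from S6 through C7, O1, C9 and C4 ends at H4, the atom that is bonded to C4 in the reactant and to S6 in the product. At the saddle point the reacting atoms H4, S6, C7, O1, C9 and C4 form a ring of six atoms.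

Two molecules result from the one. What is new in `CS[C:7](=[O:1])[SH:6]` is the sulfur-hydrogen bond at S6 and the carbonyl group at C7, which keeps its methylthio group. What is new in `[CH2:9]=[CH:4]C=O` is the carbon-carbon double bond, with C9 now a methylene end and C4 bearing the aldehyde group and one hydrogen.

B3LYP-D3(BJ)/def2-SVP, gas phase, for energies, geometries and harmonic frequencies alike; in this class one molecule passes through the saddle point, and both barriers count from the reactant at its lowest located minimum.

Vibrations keep half a quantum each even at absolute zero: the zero-point energy; its change on the way to the saddle point goes into the barrier.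

In electronic energy 35.1 kcal/mol, with zero-point energy 30.1 kcal/mol: this reaction's correction comes to -5.0 kcal/mol.

In the 109 reactions counted for this class the median correction is -4.5 kcal/mol, four in five from -5.2 kcal/mol to -3.6 kcal/mol.

Taking 4.5 kcal/mol off the electronic barrier of each of these reactions gave the one with zero-point energy to within 0.9 kcal/mol in at least four cases in five: the margin to keep.

Here: 35.1 kcal/mol less 4.5 kcal/mol leaves 30.6 kcal/mol, against 30.1 kcal/mol computed: 0.5 kcal/mol apart, inside the margin.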